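Start with the dipole, `CC(=O)[N-:6][N+:8](C)=[CH2:3]`. An acetyl group sits on N6, the atom with the formal negative charge. N8 carries the formal positive charge and a methyl group, and it stands between N6 and the methylene carbon C3, to which it is double-bonded. C3 carries two hydrogens and no other group.

The alkene, `CS(=O)(=O)/[CH:2]=[CH:1]/C`, carries a methylsulfonyl group on C2 and a methyl group on C1, and these two groups stand trans across the double bond. C2 and C1 each carry one hydrogen.

The step as drawn is `CC(=O)[N-:6][N+:8](C)=[CH2:3].CS(=O)(=O)/[CH:2]=[CH:1]/C>>CC(=O)[N:6]1[N:8](C)[CH2:3][C@@H:2](S(C)(=O)=O)[C@@H:1]1C`.

The step drawn here, read from left to right, is a 1,3-dipolar cycloaddition of an azomethine imine to an alkene.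

Read from the drawing, two bonds form: C3-C2 and N6-C1. C3-N8 drops to a single bond. C2-C1 drops to a single bond. The ring of the product is five-membered and holds both nitrogens. In that ring the acetyl group stays on N6 and the methyl group stays on N8, while the methylsulfonyl group stands on C2 and the other methyl group on C1. Both formal charges are gone from the drawing of the product.

Two conventions serve for everything along the path. Unless something else is named, an energy here is an electronic energy at B3LYP-D3(BJ)/def2-SVP in the gas phase and a barrier is counted from the complex of the two partners. Also, by bond order is meant the Wiberg bond order in the IAO basis.

How far apart do C3 and C2 stand, and N6 and C1, on the way up to the transition state? 24% into the stretch of the path in which the bonds change, the electronic energy at B3LYP-D3(BJ)/def2-SVP in the gas phase stands at 4.4 kcal/mol above the complex of the two partners; C3-C2 is 2.61 Å long (bond order 0.11), N6-C1 is 2.38 Å long (0.16).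

The transition state has the endo shape, with the methylsulfonyl group on C2 as the reference group.

Where on the path does the transition state lie? The transition state lies at 49% of the stretch of the path in which the bonds change.

How high is the barrier at that point? The calculation finds a 7.1 kcal/mol barrier in electronic energy above the complex of the two partners at B3LYP-D3(BJ)/def2-SVP in the gas phase. Beside it stands a 10.6 kcal/mol barrier in electronic energy above the complex of the two partners at ωB97M-V/def2-TZVP//B3LYP-D3(BJ)/def2-SVP in the gas phase.

Is the transition state early or late, judged by the two new bonds? At the transition state the two forming bonds stand, on average, at 34% of their change in bond order; under 40% counts as early and over 60% as late, so it is early; the per cent of the stretch measures something else, the place on the way. The path runs in one stage.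

What lengths and bond orders do C3-C2 and N6-C1 show at a point beyond the transition state? 97% into the stretch of the path in which the bonds change, the electronic energy at B3LYP-D3(BJ)/def2-SVP in the gas phase stands at 22.0 kcal/mol below the complex of the two partners; C3-C2 is 1.60 Å long (bond order 0.93), N6-C1 is 1.63 Å long (0.87).

From the point at 97% of that stretch the energy has 10.5 kcal/mol yet to fall to the minimum at the product end of the path. For the step as drawn there is a reaction energy that comes to -32.5 kcal/mol in electronic energy between the minima at the two ends of the path at B3LYP-D3(BJ)/def2-SVP in the gas phase.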